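`CO/[CH:6]=[CH:1]\[CH:3]=[CH2:8].N#C[C:5]#[CH:7]>>CO[C@@H:6]1[CH:1]=[CH:3][CH2:8][C:5](C#N)=[CH:7]1`

`Cl/[CH:6]=[CH:1]\[CH:3]=[CH2:8].N#C[C:5]#[CH:7]>>N#C[C:5]1=[CH:7][C@@H:6](Cl)[CH:1]=[CH:3][CH2:8]1`

Taken from left to right as drawn, the one reaction is a Diels-Alder reaction with an alkyne as the dienophile and so is the other.

In both reactions the alkyne partner is the same molecule, with the cyano group on C5 and a hydrogen on C7, and the diene partner has the same four-carbon chain, C6, C1, C3 and C8, with C8 as a methylene end. The left-hand side of the methoxy member and that of the chloro member each hold these two separate molecules. The right-hand side of each holds one molecule with a six-membered carbon ring, running C6, C1, C3, C8, C5, C7. That ring has two bonds absent from the left-hand side, C8-C5 and C6-C7, and no link between two atoms is gone. C3-C1 rises to a double bond. C8-C3 drops to a single bond, and so does C1-C6. The triple bond C5-C7 is a double bond on the right-hand side. The one group that is changed stands on C6: a methoxy group in the methoxy member, a chlorine atom in the chloro member. On each side it sits directly on an atom whose bonds change. On the left-hand side C6 is the other end of the diene chain from C8; on the right-hand side C6 is a stereocentre in the ring, bonded to C1 and C7.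

Only the level changes; the reaction energies stay electronic and in the gas phase; at neither level is a structure relaxed again: reactants and products stand as optimised at B3LYP-D3(BJ)/def2-SVP; reaction energies are ranked with their signs, the more negative being the lower, and not ranked at 1.0 kcal/mol or less apart; either member's reaction energy is a difference between the separate, relaxed molecules of the two sides: right-hand side less left-hand side. At B3LYP-D3(BJ)/def2-SVP the reaction energy of the methoxy member is -61.1 kcal/mol and that of the chloro member -66.5 kcal/mol; the chloro member's reaction energy is the lower of the two, by 5.4 kcal/mol. The methoxy member has a reaction energy of -63.2 kcal/mol at ωB97M-V/def2-TZVP, the chloro member one of -66.9 kcal/mol, so that the chloro member lies 3.7 kcal/mol lower. The difference, the chloro member's reaction energy less the methoxy member's, is itself a reaction energy: that of a formal exchange, the chloro member's reaction run forwards and the methoxy member's run backwards. From B3LYP-D3(BJ)/def2-SVP to ωB97M-V/def2-TZVP, -2.1 kcal/mol is the shift of the methoxy member's reaction energy and -0.4 kcal/mol that of the chloro member's; with its sign, the difference is -5.4 kcal/mol before and -3.7 kcal/mol after the change, 1.7 kcal/mol apart. For this class the count runs over 67 pairs, which draw on 89 reactions: 0.4 kcal/mol is the median size of a difference's change, 3.2 kcal/mol that of a reaction energy's shift; in eight pairs out of ten the change is 1.5 kcal/mol or less; of 53 pairs with a lower member at B3LYP-D3(BJ)/def2-SVP, that member is still the lower at ωB97M-V/def2-TZVP in 45, the other one in none, and the call is too close in 8; this pair is part of that count. If the pair is a new one of this class, take the difference at ωB97M-V/def2-TZVP to be its value at B3LYP-D3(BJ)/def2-SVP: within 1.5 kcal/mol of that value eight times out of ten; in 45 of the 53 ranked pairs the lower member stays the same; single reaction energies are shifted at least twice as much, 3.2 kcal/mol against 0.4 kcal/mol in the median; the counts compare one setting with the other and give no verdict on either level. In this pair the difference changes by 1.7 kcal/mol, outside the rule's 1.5 kcal/mol; the chloro member stays the lower member, at B3LYP-D3(BJ)/def2-SVP and at ωB97M-V/def2-TZVP.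

How often such an estimate holds was counted on some computed cases of the class; for further cases it may hold less often.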